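In `CC[N+:6](=[CH2:5])[O-:3].FC(F)[C:9](C1CC1)=[O:4]>>CC[N:6]1[CH2:5][O:4][C@:9](C(F)F)(C2CC2)[O:3]1`, the bonds to be made are C5-O4 and O3-C9. Drawn on the left as double bonds, C5-N6 and O4-C9 each drop to a single bond, and the drawing shows nothing that breaks outright. The step drawn here, read from left to right, is a 1,3-dipolar cycloaddition of a nitrone to a carbonyl group. Partner A is `[CH2:5]=[N+:6]([O-:3])CC`, which bears O3, C5 and N6, and partner B is `[O:4]=[C:9](C(F)F)C1CC1`, which bears O4 and C9.

In partner A, O3 carries the formal negative charge and N6 the formal positive charge, with an ethyl group on N6 and C5 as a methylene end. In partner B, C9 bears a difluoromethyl group and a cyclopropyl ring beside the carbonyl oxygen O4. Joining the ends of partner A to the carbonyl group of partner B puts O3 on C9 and C5 on O4. The product holds a five-membered ring with both oxygens and the nitrogen in it.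

How far has each new bond come at the saddle point, where does that point lie between reactant and product, and which partner gives electrons? At the transition state the reacting atoms form a ring of five atoms, and the shape is exo. The optimised saddle point, with a single imaginary frequency of 428i cm-1, has 1.97 Å for C5-O4 and 1.80 Å for O3-C9 at the transition state. For comparison, the finished ring has C5-O4 measuring 1.43 Å at the product end of the path and O3-C9 measuring 1.45 Å. Bond orders give a second measure, and here the bond orders are of Wiberg's kind, in the IAO basis and the charges are IAO charges, at B3LYP-D3(BJ)/def2-SVP. The saddle point has a C5-O4 bond order of 0.37 at the transition state and an O3-C9 bond order of 0.52. The bonds already present carry a C5-N6 bond order of 1.45, an O4-C9 bond order of 1.36 and an N6-O3 bond order of 1.09. Counted along the path, C5-O4 stands at 39% of its change in bond order, and O3-C9 stands at 55% of its change in bond order. The two forming bonds have made 47% of their change in bond order on average, with a synchronicity of 0.83 at the transition state. In the calculation, the transition state is central, and the path has a single stage.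

As for the electrons, partner A has given up 0.19 e of charge at the transition state, and partner B has taken up 0.19 e of charge at the transition state. Among the frontier orbitals, the gap from the HOMO of partner A to the LUMO of partner B at B3LYP-D3(BJ)/def2-SVP, 4.7 eV, is smaller than the gap from the HOMO of partner B to the LUMO of partner A at B3LYP-D3(BJ)/def2-SVP, 6.8 eV. At O3 the calculation compares O3 with a charge of -0.52 e at the reactant end of the path with O3 with a charge of -0.41 e at the transition state. At the carbonyl oxygen, the same comparison sets O4 with a charge of -0.43 e at the reactant end of the path beside O4 with a charge of -0.50 e at the transition state.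

The energy comes next. Energies are given in free energy (harmonic, 1 M) at PBE0-D3(BJ)/def2-SVP//B3LYP-D3(BJ)/def2-SVP in the gas phase, unless something else is named, and a barrier is counted from the separated molecules. How high is the climb to this saddle point? In the calculation, with the saddle point and the minima on both sides kept as optimised at B3LYP-D3(BJ)/def2-SVP, the barrier in free energy (harmonic, 1 M) above the separated molecules in the gas phase comes to 16.5 kcal/mol at B3LYP-D3(BJ)/def2-SVP, 23.2 kcal/mol at B3LYP/6-31G(d), 17.7 kcal/mol at M06-2X/6-311+G(d,p), 22.1 kcal/mol at ωB97X-D/def2-TZVP and 14.3 kcal/mol at PBE0-D3(BJ)/def2-SVP. What does a surrounding continuum do to that barrier? In one such model, going from the gas phase to the SMD (solvation model based on density) continuum model of acetonitrile at B3LYP-D3(BJ)/def2-SVP, in electronic energy, raises the barrier, counted from the separated molecules, by 1.1 kcal/mol. Where does the step end? The calculation arrives at a reaction energy of -7.7 kcal/mol in free energy (harmonic, 1 M) between the separate, relaxed molecules of the two sides at PBE0-D3(BJ)/def2-SVP//B3LYP-D3(BJ)/def2-SVP in the gas phase.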